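A: Read the bonds off `N#CC[C@@H:2]1[CH:5]=[CH:1][C:8]1=O>>N#CC/[CH:2]=[CH:5]\[CH:1]=[C:8]=O`: C8-C2 breaks, and the drawing has no bond that forms. C1-C5 drops to a single bond, C5-C2 rises to a double bond, and C8-C1 rises to a double bond. The four-membered ring opens. As drawn, from left to right, this step is an electrocyclic ring opening of a cyclobutenone to a vinylketene.

B: How high is the barrier, then? Is that one number, or does it change with the kind of energy and with the point where the count starts?

A: Fix the convention before any figure. Unless something else is named, barriers are counted from the reactant at its lowest located minimum and given in electronic energy, in the gas phase, at ωB97M-V/def2-TZVP//B3LYP-D3(BJ)/def2-SVP. The step then carries a 31.2 kcal/mol barrier above the reactant at its lowest located minimum, in electronic energy at ωB97M-V/def2-TZVP//B3LYP-D3(BJ)/def2-SVP in the gas phase.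

B: Starting from that bare electronic energy, what does zero-point energy bring?

A: With that term included, the step has a 29.6 kcal/mol barrier above the reactant at its lowest located minimum, in electronic energy with zero-point energy at ωB97M-V/def2-TZVP//B3LYP-D3(BJ)/def2-SVP in the gas phase. As a shift, at B3LYP-D3(BJ)/def2-SVP in the gas phase, electronic energy with zero-point energy in place of electronic energy lowers the barrier, counted from the reactant at its lowest located minimum, by 1.6 kcal/mol.

B: And enthalpy?

A: Enthalpy brings a 29.6 kcal/mol barrier above the reactant at its lowest located minimum, in enthalpy at ωB97M-V/def2-TZVP//B3LYP-D3(BJ)/def2-SVP in the gas phase. As a shift, at B3LYP-D3(BJ)/def2-SVP in the gas phase, enthalpy in place of electronic energy lowers the barrier, counted from the reactant at its lowest located minimum, by 1.6 kcal/mol.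

B: Now free energy, with every mode treated in the harmonic way.

A: That treatment yields a 29.7 kcal/mol barrier above the reactant at its lowest located minimum, in free energy (harmonic, 1 atm) at ωB97M-V/def2-TZVP//B3LYP-D3(BJ)/def2-SVP in the gas phase.

B: What happens when the low modes get their own treatment?

A: The step then shows a 29.6 kcal/mol barrier above the reactant at its lowest located minimum, in free energy (low modes after Grimme, 1 atm) at ωB97M-V/def2-TZVP//B3LYP-D3(BJ)/def2-SVP in the gas phase. As a shift, at B3LYP-D3(BJ)/def2-SVP in the gas phase, free energy (low modes after Grimme, 1 atm) in place of electronic energy lowers the barrier, counted from the reactant at its lowest located minimum, by 1.6 kcal/mol.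

B: All of these were quoted at one pressure. What is a standard state, strictly?

A: A standard state is the reference concentration of each dissolved species to which a free energy is referred. On the molar reference, the harmonic treatment gives a 29.7 kcal/mol barrier above the reactant at its lowest located minimum, in free energy (harmonic, 1 M) at ωB97M-V/def2-TZVP//B3LYP-D3(BJ)/def2-SVP in the gas phase. With the low modes treated apart, the step has a 29.6 kcal/mol barrier above the reactant at its lowest located minimum, in free energy (low modes after Grimme, 1 M) at ωB97M-V/def2-TZVP//B3LYP-D3(BJ)/def2-SVP in the gas phase.

B: From where has all this been counted? Is there another starting point for this step?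

A: So far the count has used the zero of the convention. Another starting point stands beside it, and from there the calculation has a 31.2 kcal/mol barrier above the minimum at the reactant end of the path, in electronic energy at ωB97M-V/def2-TZVP//B3LYP-D3(BJ)/def2-SVP in the gas phase.

B: Where does the step lead?

A: The path ends at `N#CC/C=C\C=C=O`. The step shows a reaction energy of -4.2 kcal/mol between the minima at the two ends of the path, in electronic energy at B3LYP-D3(BJ)/def2-SVP in the gas phase. The step has a reaction energy of -1.2 kcal/mol between the minima at the two ends of the path, in electronic energy at ωB97M-V/def2-TZVP//B3LYP-D3(BJ)/def2-SVP in the gas phase.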